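Start with the molecule as drawn, `c1cc([NH2:5])[n:2]([CH3:3])c1`. It is a five-membered ring holding one nitrogen, N2. That nitrogen carries the methyl group C3. The ring carbon next to N2 carries the amino group N5, with two hydrogens on it. So the methyl carbon and the amino nitrogen sit on neighbouring ring positions, separated by N2 and one ring carbon.

In the product, `c1c[c-]([NH2+:5][CH3:3])[n:2]c1`, the methyl group stands on the outer nitrogen. Two bonds change in this one step. C3-N5 forms. C3-N2 breaks. The hydrogens on N5 stay where they are. The drawing gives N5 a formal positive charge and places the formal negative charge on the ring carbon that holds it. N2 is left as a bare ring nitrogen. The whole change is `c1cc([NH2:5])[n:2]([CH3:3])c1>>c1c[c-]([NH2+:5][CH3:3])[n:2]c1`.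

At the saddle point the reacting atoms form a ring of four atoms: the methyl carbon C3, N2, the ring carbon between the two nitrogens, and N5.

What does it cost to hand a methyl group across in this way? And how much does the answer move when the same structures are scored with another method? One convention comes ahead of any energy: barriers are counted from the minimum at the reactant end of the path; unless something else is named they are given in electronic energy, in the gas phase, at B3LYP-D3(BJ)/def2-SVP.

For the height of the climb, with the saddle point and the minima on both sides kept as optimised at B3LYP-D3(BJ)/def2-SVP, the barrier in electronic energy above the minimum at the reactant end of the path in the gas phase comes to 87.1 kcal/mol at B3LYP/def2-SVP, 89.6 kcal/mol at ωB97M-V/def2-TZVP and 87.0 kcal/mol at B3LYP-D3(BJ)/def2-SVP.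

Next comes the energy of the product side. On the geometry's own method the calculation gives a reaction energy of 37.3 kcal/mol in electronic energy between the minima at the two ends of the path at B3LYP-D3(BJ)/def2-SVP in the gas phase. With the dispersion term left off it gives a reaction energy of 37.0 kcal/mol in electronic energy between the minima at the two ends of the path at B3LYP/def2-SVP//B3LYP-D3(BJ)/def2-SVP in the gas phase. The third method gives a reaction energy of 34.9 kcal/mol in electronic energy between the minima at the two ends of the path at ωB97M-V/def2-TZVP//B3LYP-D3(BJ)/def2-SVP in the gas phase.

Now the shifts in the barrier against the method that found the structures, taken in that same order. According to the calculation, going from B3LYP-D3(BJ)/def2-SVP to B3LYP/def2-SVP//B3LYP-D3(BJ)/def2-SVP, in electronic energy in the gas phase, moves the barrier, counted from the minimum at the reactant end of the path, by 0.1 kcal/mol, which counts as about the same. For the other functional with its own basis set, going from B3LYP-D3(BJ)/def2-SVP to ωB97M-V/def2-TZVP//B3LYP-D3(BJ)/def2-SVP, in electronic energy in the gas phase, raises the barrier, counted from the minimum at the reactant end of the path, by 2.6 kcal/mol.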